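How high is the barrier of the step `CO[C:8]1=[CH:3][C:6](=O)[C@H:2]1C(F)(F)F>>CO/[C:8]([CH:3]=[C:6]=O)=[CH:2]\C(F)(F)F`, and how far does that number differ from level to level?

The bond that has to break is C6-C2, which joins the carbonyl carbon C6 to C2, the carbon that carries the trifluoromethyl group and one hydrogen. C6-C2 is a bond of the four-membered ring C8, C3, C6, C2, so its loss opens the ring. No bond forms between atoms that were unconnected; the remaining changes are changes of bond order. C6-C3 rises to a double bond, and C6 keeps its oxygen, which leaves a cumulated unit at the end of the chain. C8-C2 rises to a double bond. C3-C8 drops to a single bond. The methoxy group stays on C8 throughout. The step drawn here, read from left to right, is an electrocyclic ring opening of a cyclobutenone to a vinylketene.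

The saddle point and the minima on both sides were optimised at B3LYP-D3(BJ)/def2-SVP, and each of the other levels is a single point on those geometries. How high does the saddle point stand above the reactant at each level? What does the reaction energy come to at each? And how far does each barrier stand from the one at the geometry's own level?

Unless something else is named, an energy here is an electronic energy at B3LYP-D3(BJ)/def2-SVP in the gas phase, and a barrier is counted from the reactant at its lowest located minimum.

The reference for the barriers is a barrier in electronic energy above the reactant at its lowest located minimum at B3LYP-D3(BJ)/def2-SVP in the gas phase that comes to 22.2 kcal/mol. The first single point supplies a barrier in electronic energy above the reactant at its lowest located minimum at B3LYP/def2-SVP//B3LYP-D3(BJ)/def2-SVP in the gas phase that comes to 22.5 kcal/mol. The second yields a barrier in electronic energy above the reactant at its lowest located minimum at B3LYP/6-31G(d)//B3LYP-D3(BJ)/def2-SVP in the gas phase that comes to 22.9 kcal/mol. The third single point, with another name on the method side, supplies a barrier in electronic energy above the reactant at its lowest located minimum at M06-2X/6-311+G(d,p)//B3LYP-D3(BJ)/def2-SVP in the gas phase that comes to 24.6 kcal/mol. The fourth yields a barrier in electronic energy above the reactant at its lowest located minimum at M06-2X/def2-TZVP//B3LYP-D3(BJ)/def2-SVP in the gas phase that comes to 24.5 kcal/mol.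

Now the reaction energies, going from the ring `COC1=CC(=O)[C@H]1C(F)(F)F` to the open chain `CO/C(C=C=O)=C\C(F)(F)F`. The reference for this pair of minima is a reaction energy in electronic energy between the separate, relaxed molecules of the two sides at B3LYP-D3(BJ)/def2-SVP in the gas phase that comes to 6.3 kcal/mol. The first single point supplies a reaction energy in electronic energy between the separate, relaxed molecules of the two sides at B3LYP/def2-SVP//B3LYP-D3(BJ)/def2-SVP in the gas phase that comes to 6.5 kcal/mol. The second yields a reaction energy in electronic energy between the separate, relaxed molecules of the two sides at B3LYP/6-31G(d)//B3LYP-D3(BJ)/def2-SVP in the gas phase that comes to 7.5 kcal/mol. The third supplies a reaction energy in electronic energy between the separate, relaxed molecules of the two sides at M06-2X/6-311+G(d,p)//B3LYP-D3(BJ)/def2-SVP in the gas phase that comes to 6.2 kcal/mol. The fourth yields a reaction energy in electronic energy between the separate, relaxed molecules of the two sides at M06-2X/def2-TZVP//B3LYP-D3(BJ)/def2-SVP in the gas phase that comes to 5.9 kcal/mol.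

That leaves the distance of each barrier from its reference, taken in the same sequence of levels. For the first single point, going from B3LYP-D3(BJ)/def2-SVP to B3LYP/def2-SVP//B3LYP-D3(BJ)/def2-SVP, in electronic energy in the gas phase, moves the barrier, counted from the reactant at its lowest located minimum, by 0.3 kcal/mol, which counts as about the same. For the second, going from B3LYP-D3(BJ)/def2-SVP to B3LYP/6-31G(d)//B3LYP-D3(BJ)/def2-SVP, in electronic energy in the gas phase, moves the barrier, counted from the reactant at its lowest located minimum, by 0.7 kcal/mol, which counts as about the same. In the third case, going from B3LYP-D3(BJ)/def2-SVP to M06-2X/6-311+G(d,p)//B3LYP-D3(BJ)/def2-SVP, in electronic energy in the gas phase, raises the barrier, counted from the reactant at its lowest located minimum, by 2.4 kcal/mol. In the fourth, going from B3LYP-D3(BJ)/def2-SVP to M06-2X/def2-TZVP//B3LYP-D3(BJ)/def2-SVP, in electronic energy in the gas phase, raises the barrier, counted from the reactant at its lowest located minimum, by 2.3 kcal/mol.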